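The forecaster's first look goes to the drawing, and ours goes there too: `[F:4][C:7][F:6].CC(C)[C:2]#[C:9]c1ccccc1>>CC(C)[C:2]1=[C:9](c2ccccc2)[C@:7]1([F:4])[F:6]`. The step drawn here, read from left to right, is an addition of a singlet carbene to an alkyne (a cyclopropene forms). Partner A is `[F:4][C:7][F:6]`, which bears F4, F6 and C7, and partner B is `CC(C)[C:2]#[C:9]c1ccccc1`, which bears C2 and C9. Let us read the drawing slowly before we touch any number. C2 carries the isopropyl group, C9 carries the phenyl ring, and C7 carries both fluorine atoms. On the right of the arrow C7 is bonded to both C2 and C9. The product holds a three-membered ring with a double bond in it.

Now we follow the forecaster along the board. The forecaster reasoned that the two fluorine atoms should donate their lone pairs into the empty orbital of the carbene carbon. Such a carbene should be a sluggish partner. The forecaster judged a triple bond to be a poorer partner than a double bond for this kind of addition. It also expected the loss of entropy on bringing two molecules together to add to the free energy barrier.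

Then there is the question of where the carbene carbon should go. The forecaster expected C7 to lean toward the end that bears the phenyl ring, in the mistaken belief that positive charge developing on the alkyne could then spread into the ring; bonding first at C9 would put that charge on C2, away from the ring. The isopropyl group on C2 should push that end out, which should also leave C7-C9 the shorter of the two forming bonds. Both forming bonds should still be long at the saddle point. The triple bond should be only slightly stretched. The forecaster concluded that the transition state would be early.

Now we turn to the calculation, and we start with the height of the climb. What follows is free energy (harmonic, 1 atm) at ωB97M-V/def2-TZVP on geometries from B3LYP-D3(BJ)/def2-SVP in the gas phase wherever nothing else is named, with each barrier counted from the separated molecules. The calculation gives a barrier of 17.5 kcal/mol in free energy (harmonic, 1 atm) above the separated molecules at ωB97M-V/def2-TZVP//B3LYP-D3(BJ)/def2-SVP in the gas phase. The blind forecast of 22.0 kcal/mol for the barrier in free energy (harmonic, 1 atm) above the separated molecules at ωB97M-V/def2-TZVP//B3LYP-D3(BJ)/def2-SVP in the gas phase came out 4.5 kcal/mol too high. Across the whole step we have a reaction energy of -35.0 kcal/mol in free energy (harmonic, 1 atm) between the separate, relaxed molecules of the two sides at ωB97M-V/def2-TZVP//B3LYP-D3(BJ)/def2-SVP in the gas phase. The path runs in one stage.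

How long are the two forming bonds at the saddle point? Take C7-C2: the optimised structure has a C7-C2 distance of 2.07 Å at the transition state. The forecast of 2.45 Å for C7-C2 came out 0.38 Å too long. On the phenyl side we find a C7-C9 distance of 2.51 Å. The forecast of 2.25 Å for C7-C9 came out 0.26 Å too short.

What do the two partners pay to reach that geometry? We can compare them directly: the electronic distortion energy of partner A at B3LYP-D3(BJ)/def2-SVP in the gas phase, 0.7 kcal/mol, is smaller than that of partner B, 5.4 kcal/mol. Beside these stands an electronic interaction energy of -7.8 kcal/mol between the two distorted partners at the transition state at B3LYP-D3(BJ)/def2-SVP in the gas phase.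

Which frontier orbitals face each other across the two partners? On the board we write the HOMO of partner B at -6.2 eV at B3LYP-D3(BJ)/def2-SVP and the LUMO of partner A at -2.4 eV at B3LYP-D3(BJ)/def2-SVP. Opposite them we write the HOMO of partner A at -8.2 eV at B3LYP-D3(BJ)/def2-SVP and the LUMO of partner B at -0.9 eV at B3LYP-D3(BJ)/def2-SVP. The gap from the HOMO of partner B to the LUMO of partner A at B3LYP-D3(BJ)/def2-SVP, 3.8 eV, is smaller than the gap from the HOMO of partner A to the LUMO of partner B at B3LYP-D3(BJ)/def2-SVP, 7.3 eV.

That leaves the question of how far the bonds have come. Bond orders are Wiberg bond orders in the IAO basis and charges are IAO charges, at B3LYP-D3(BJ)/def2-SVP. Reading the saddle point this way, we find C7-C2 with a bond order of 0.33 at the transition state and C7-C9 with a bond order of 0.23, while the old triple bond stands as C2-C9 with a bond order of 2.42. On the carbene carbon we have F4-C7 with a bond order of 1.06 and C7-F6 with a bond order of 1.06. Measured against the whole path, C7-C2 has made 31% of its change in bond order, and C7-C9 has made 21% of its change in bond order. The two forming bonds have made 26% of their change in bond order on average. The blind forecast that the transition state would be early holds: this is an early transition state.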